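Notes to self, drawing first. The reaction as drawn: `COC[CH2:5][CH2:3][S@@+:9](C)[CH2-:7]>>C[S:9][CH3:7].COC[CH:5]=[CH2:3]`. Start at S9, which carries the formal plus charge and three carbons: a methyl group, C7 and C3. C7 is a methylene end with the formal minus charge, bonded directly to S9. C3 is a plain methylene between S9 and C5. C5 is a methylene too: it holds H5, one further hydrogen and a methoxymethyl group. The ether oxygen is bonded to neither reacting carbon, and it is drawn unchanged on both sides.

The step drawn here, read from left to right, is an alpha',beta elimination of a free sulfonium ylide over five centres, the ylide carbon taking the beta hydrogen, giving an alkene and a sulfide.

Reading the two sides against each other: H5 goes from C5 to C7, so H5-C7 forms and H5-C5 breaks. C3-S9 breaks as well, and S9 leaves with C7 and the methyl group as the neutral sulfide. That sulfide has S9 between two methyl groups, one of them the old C7 with the former H5 as its new hydrogen. C5-C3 rises to a double bond. In the alkene, the methoxymethyl group stands on C5 and C3 is the methylene end. The formal plus and minus charges are both gone on the right.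

Conventions for these notes: barriers are counted from the minimum at the reactant end of the path; unless something else is named they are given in electronic energy, in the gas phase, at B3LYP-D3(BJ)/def2-SVP, and bond orders are Wiberg bond orders in the IAO basis and charges are IAO charges.

Look at H5 between C5 and C7, and at S9 on C3: at 25% of the stretch of the path in which the bonds change the electronic energy at B3LYP-D3(BJ)/def2-SVP in the gas phase is 6.2 kcal/mol above the minimum at the reactant end of the path, with H5-C7 at 1.90 Å (bond order 0.15), H5-C5 at 1.15 Å (0.79), C3-S9 at 2.23 Å (0.53).

Where does the transition state lie? The transition state comes at 40% of the stretch of the path in which the bonds change. How high is it? The calculation gives an 8.0 kcal/mol barrier in electronic energy above the minimum at the reactant end of the path at B3LYP-D3(BJ)/def2-SVP in the gas phase. Beside that stands a 15.7 kcal/mol barrier in electronic energy above the minimum at the reactant end of the path at ωB97M-V/def2-TZVP//B3LYP-D3(BJ)/def2-SVP in the gas phase.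

How much of the bond change has been made there? The three forming and breaking bonds have made 33% of their change in bond order at the transition state, on average: by that measure (under 40% early, over 60% late) it is early; where it lies on the way, in per cent of the stretch, is another measure. Which of H5-C5 and H5-C7 has come further at that point? At the transition state, H5-C5 and H5-C7 are about equally far along.

Do the bonds change together or one after the other? Along the path H5-C5 and H5-C7 change together, and along the path H5-C7 and C3-S9 change together. Along the path the bonds change in one stage.

Look again at H5 with C5 and C7, and at S9 with C3: at 97% of the stretch of the path in which the bonds change the electronic energy at B3LYP-D3(BJ)/def2-SVP in the gas phase is 25.7 kcal/mol below the minimum at the reactant end of the path, with H5-C7 at 1.10 Å (bond order 0.93), H5-C5 at 2.16 Å (0.03), C3-S9 at 2.72 Å (0.09).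

The point at 97% of that stretch is not the path's end: its energy stands 10.9 kcal/mol above the minimum at the product end of the path. Overall the step has a -36.6 kcal/mol reaction energy in electronic energy between the minima at the two ends of the path at B3LYP-D3(BJ)/def2-SVP in the gas phase.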